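`C/[C:4](=[N:2]/O)[CH:9](C)[CH:6](C)[NH2:1]`

N2-H1 has to form, N1-H1 has to break and C9-C6 has to break, in the step `C/[C:4](=[N:2]/O)[CH:9](C)[CH:6](C)[NH2:1]>>C/[C:4]([NH:2]O)=[CH:9]/C.[H]/[N:1]=[CH:6]/C`. A class here gathers steps in which the same bonds change; in this step a hydrogen-nitrogen bond forms, a carbon-carbon bond breaks, a hydrogen-nitrogen bond breaks, a carbon-carbon single bond becomes a double bond, a carbon-nitrogen single bond becomes a double bond and a carbon-nitrogen double bond becomes a single bond; its fellow members are steps that start from one molecule, from a public data set, recomputed here. The class takes in which changing bonds share an atom and leaves out all else in a structure; in size the members go up to 10 non-hydrogen atoms. The reactant is an open-chain oxime that also carries a primary amino group. C4 is the oxime carbon: it bears a methyl group, is joined to C9, and holds N2 by a double bond, and N2 bears the hydroxyl group. C9 lies between C4 and C6 and bears one methyl group and one hydrogen. C6 bears one methyl group, one hydrogen and the amino nitrogen N1. N1 bears two hydrogens, and one of them is H1. H1 passes from N1 to N2: N1-H1 breaks and N2-H1 forms. C9-C6 breaks, and the carbon chain is parted between these two atoms. At the saddle point the reacting atoms form a ring of six atoms. The step yields two molecules. In the imine `[H]/[N:1]=[CH:6]/C`, C6-N1 rises to a double bond and N1 bears one hydrogen. In the enamine `C/[CH:9]=[C:4](/C)[NH:2]O`, C9-C4 rises to a double bond, C4-N2 drops to a single bond, and N2 bears the hydroxyl group and the former H1. Barriers from the minimum at the reactant end of the path, in electronic energy, in the gas phase, on geometries optimised at B3LYP-D3(BJ)/def2-SVP. 46.4 kcal/mol at B3LYP-D3(BJ)/def2-SVP, 53.4 kcal/mol at ωB97M-V/def2-TZVP: this step's barrier moves by +7.0 kcal/mol between the two. In its class, 46 steps computed alike, the same change comes to +7.7 kcal/mol in the median and to between +5.1 kcal/mol and +9.6 kcal/mol in eight of ten: this step lies inside that span. For a next step computed alike expect the barrier at ωB97M-V/def2-TZVP within 2.6 kcal/mol of its barrier at B3LYP-D3(BJ)/def2-SVP plus the class's median: the sum lay that near in eight of ten or more of the steps counted. With nothing added this step's barrier at B3LYP-D3(BJ)/def2-SVP lies 7.0 kcal/mol from the one at ωB97M-V/def2-TZVP; the class's median brings it to 54.1 kcal/mol, which is 0.7 kcal/mol off: within the allowance. The 46 steps counted include this step.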